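`C[CH3:9].[H]/N=[CH:5]\[NH:8]N(C)C`

A methyl group sits next to the reacting carbon C9, and a dimethylamino group sits on the reacting nitrogen N8, in the reaction as drawn: `C[CH3:9].[H]/N=[CH:5]\[NH:8]N(C)C>>CN(C)[NH2:8].[H]/N=[CH:5]\[CH2:9]C`. In this step a carbon-carbon bond forms, a hydrogen-nitrogen bond forms, a carbon-hydrogen bond breaks and a carbon-nitrogen bond breaks; the steps of its class, steps that start from two molecules, taken from a public data set and computed anew, all share this pattern of bonds between the same elements. Membership goes by the changing bonds and by which of them share an atom, not by what else the molecules bear; the largest member has 10 non-hydrogen atoms. The first molecule, `C[CH3:9]`, is ethane; its carbon C9 bears three hydrogens, H9 among them, beside the methyl group. The second molecule, `[H]/N=[CH:5]\[NH:8]N(C)C`, is a hydrazine derivative. Its nitrogen N8 bears one hydrogen and is bonded to C5 and to the nitrogen of the dimethylamino group. C5 bears one hydrogen and has a double bond to an imine nitrogen, which carries a hydrogen of its own. Both molecules are neutral as drawn, and neither contains a ring. C9-H9 breaks in ethane and C5-N8 breaks in the second molecule; C9-C5 forms and N8-H9 forms. At the saddle point the reacting atoms C9, C5, N8 and H9 form a ring of four atoms. The products are two new neutral molecules. In `CN(C)[NH2:8]`, N8 bears two hydrogens beside the dimethylamino nitrogen. In the imine `[H]/N=[CH:5]\[CH2:9]C`, C5 bears an ethyl group, attached through C9, in place of N8. Measured from the separated molecules, the two barriers share one level, B3LYP-D3(BJ)/def2-SVP, which also gave geometries and harmonic frequencies; each gas counts as ideal, 1 atm, 298.15 K; in this class two molecules meet at the saddle point. A Gibbs free energy of activation adds to the electronic barrier the changes in zero-point energy, thermal enthalpy and, times minus the temperature, entropy. This step has an electronic barrier of 85.6 kcal/mol; in free energy it stands at 93.9 kcal/mol: a correction of +8.3 kcal/mol. Two molecules become one unit at the saddle point, so free motion turns into vibration: the entropy term alone comes to +11.0 kcal/mol. 130 steps of the class are counted: their median correction is +9.7 kcal/mol, and four of five run from +8.3 kcal/mol to +11.2 kcal/mol; this step's correction lies at the lower end of that range. With 9.7 kcal/mol added, the electronic barrier met the barrier in free energy within 1.5 kcal/mol in at least four of five counted steps; the same serves for a further step of the class. For this step the sum is 95.3 kcal/mol, the computed barrier 93.9 kcal/mol: a gap of 1.4 kcal/mol, inside the margin.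

How often such an estimate holds was counted on some computed cases of the class; for further cases it may hold less often.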